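The bonds to make and break stand in the drawing, `C=C/[C:5](=[CH:6]\O)[CH2:1][C:9](N)=O>>C=C[C:5]([CH:6](O)[C:9](N)=O)=[CH2:1]`: C6-C9 forms and C9-C1 breaks. C9 is the carbonyl carbon of the primary amide group. In the reactant it sits on the methylene carbon C1, and C1 is joined to C5. C5 carries the vinyl group and a double bond to C6, and C6 carries the hydroxyl group. In the product C9 sits on C6, beside the hydroxyl group, and C1 is a methylene end on C5. Read as a synthetic chemist reads it, the amide group walks along a chain of three carbons, C1, C5 and C6, from one end to the other. The double bond changes place as well: C5-C1 rises to a double bond and C6-C5 drops to a single bond. The vinyl group and the hydroxyl group stay on the carbons that hold them. C1, C5, C6 and C9 are the reacting atoms, and at the transition state they form a ring of four atoms.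

Now for the energies and the bond orders. What follows is electronic energy at B3LYP-D3(BJ)/def2-SVP in the gas phase wherever nothing else is named, with each barrier counted from the minimum at the reactant end of the path. By bond order is meant the Wiberg bond order in the IAO basis, by charge the IAO charge.

The atoms to watch are C9 and its two partners in the exchange, C1 and C6. 4% into the stretch of the path in which the bonds change, the electronic energy at B3LYP-D3(BJ)/def2-SVP in the gas phase stands at 45.0 kcal/mol above the minimum at the reactant end of the path; C6-C9 is 2.49 Å long (bond order 0.06), C9-C1 is 1.68 Å long (0.86).

Where does the transition state lie? The transition state comes at 43% of the stretch of the path in which the bonds change. How far have the bond changes come there? Judged by how far the bond changes have come at the transition state, 47% on average (under 40% early, over 60% late), the transition state is central; the per cent of the stretch says where it lies on the way, which is another measure. How high does that transition state stand? The calculation gives it a barrier in electronic energy above the minimum at the reactant end of the path at B3LYP-D3(BJ)/def2-SVP in the gas phase that comes to 86.3 kcal/mol. Beside it stands a barrier in electronic energy above the minimum at the reactant end of the path at ωB97M-V/def2-TZVP//B3LYP-D3(BJ)/def2-SVP in the gas phase that comes to 88.2 kcal/mol.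

Do C9-C1 and C6-C9 change together, or one after the other? Along the path C6-C9 lags behind C9-C1. C9-C1 is half changed at 35% of the stretch of the path in which the bonds change, and C6-C9 is half changed at 56% of that stretch. Along the path the bonds change in one stage.

What do C6-C9 and C9-C1 look like on the other side of the transition state? 73% into the stretch of the path in which the bonds change, the electronic energy at B3LYP-D3(BJ)/def2-SVP in the gas phase stands at 57.4 kcal/mol above the minimum at the reactant end of the path; C6-C9 is 1.89 Å long (bond order 0.66), C9-C1 is 2.46 Å long (0.09).

The point at 73% of that stretch is not the path's end: its energy stands 57.2 kcal/mol above the minimum at the product end of the path. In the calculation the whole step has a reaction energy in electronic energy between the minima at the two ends of the path at B3LYP-D3(BJ)/def2-SVP in the gas phase that comes to 0.2 kcal/mol.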